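I start with what is drawn. One reaction is `O=C1CC[N+:3](=[CH2:7])[N-:5]1.CN(C)C(=O)[CH:6]=[CH2:1]>>CN(C)C(=O)[C@@H:6]1[CH2:7][N:3]2CCC(=O)[N:5]2[CH2:1]1`. Its twin is `O=C1CC[N+:3](=[CH2:7])[N-:5]1.COB(OC)[CH:6]=[CH2:1]>>COB(OC)[C@@H:6]1[CH2:7][N:3]2CCC(=O)[N:5]2[CH2:1]1`. The dipole is the same in both. It is a ring of five atoms with one carbonyl group. Its methylene carbon C7 sits on N3, which carries the formal positive charge, and N5 carries the formal negative charge. The alkene has a bare terminal carbon C1 and a carbon C6 that bears the group. Two bonds form: C7-C6 and N5-C1. The drawn double bonds C7-N3 and C6-C1 each drop to a single bond. The one change is the group on C6, dimethylcarbamoyl in one member and dimethoxyboryl in the other. It stands directly on an atom that gains a bond.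

What would that swap do? The forecaster reasoned that the empty orbital on boron would lower the empty orbital of the alkene. It reasoned that the two methoxy groups would temper this pull only in part. The forecaster thought the dimethylcarbamoyl group should withdraw weakly, since the amide nitrogen would push back into the carbonyl. It reasoned that the two methyl groups would also twist the amide out of conjugation with the alkene. The forecaster expected the dimethoxyboryl member to have the lower barrier. It also guessed a size for the gap.

The setting, unless another is named: electronic energy, ωB97M-V/def2-TZVP//B3LYP-D3(BJ)/def2-SVP, the gas phase, with a barrier measured from the separated molecules. The blind forecast that the dimethoxyboryl member would have the lower barrier does not hold: the barrier in electronic energy above the separated molecules at ωB97M-V/def2-TZVP//B3LYP-D3(BJ)/def2-SVP in the gas phase for the dimethoxyboryl member, 4.5 kcal/mol, is higher than that for the dimethylcarbamoyl member, 2.8 kcal/mol. On the size: the blind forecast of 2.5 kcal/mol for the gap by which the dimethoxyboryl member would lie below the other, both barriers taken in electronic energy above the separated molecules at ωB97M-V/def2-TZVP//B3LYP-D3(BJ)/def2-SVP in the gas phase, came out 4.2 kcal/mol too large. I write down the effect of the swap on C6: the barrier in electronic energy above the separated molecules at ωB97M-V/def2-TZVP//B3LYP-D3(BJ)/def2-SVP in the gas phase of the dimethoxyboryl member lies 1.7 kcal/mol above that of the dimethylcarbamoyl member.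

Now I look at each transition state. Charges are IAO charges and bond orders are Wiberg bond orders in the IAO basis, at B3LYP-D3(BJ)/def2-SVP. The group stands on C6. I ask about that atom itself. There, the charge on C6 at the transition state of the dimethoxyboryl member, -0.34 e, is more negative than that at the transition state of the dimethylcarbamoyl member, -0.26 e.

How evenly do C7-C6 and N5-C1 change? The synchronicity at the transition state of the dimethylcarbamoyl member, 0.90, is smaller than that at the transition state of the dimethoxyboryl member, 0.96. I take the boron member alone for a moment: at the transition state of the dimethoxyboryl member, N5-C1 and C7-C6 are about equally far along.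

Where on the path do the two saddle points stand? The transition state is early in both members. I check the remaining quantities side by side: the two members are about the same in the mean share of their change in bond order that the two forming bonds have made, the charge on C7, the charge on N5 and the charge on C1, all at the transition state.

Where does the step end? The reaction energy in electronic energy between the separate, relaxed molecules of the two sides at ωB97M-V/def2-TZVP//B3LYP-D3(BJ)/def2-SVP in the gas phase for the dimethylcarbamoyl member, -45.1 kcal/mol, is lower than that for the dimethoxyboryl member, -43.8 kcal/mol.

One comparison remains: the barrier in electronic energy above the separated molecules at B3LYP-D3(BJ)/def2-SVP in the gas phase for the dimethylcarbamoyl member, -2.1 kcal/mol, is lower than that for the dimethoxyboryl member, -0.3 kcal/mol.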